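The question is how far along its path the saddle point of this step lies and where that places it among the steps of its class. At the reactant end of the path, before any bond has started to change, there is one molecule, and the reaction as drawn takes it to two: `O=[c:4]1[o:9][c:6](-c2ccc(F)cc2)[n:1][s:5]1>>O=[C:4]=[O:9].Fc1ccc([C:6]#[N+:1][S-:5])cc1`. The step drawn here, read from left to right, is a loss of carbon dioxide from a 1,3,4-oxathiazol-2-one to a nitrile sulfide.

The reactant, `O=[c:4]1[o:9][c:6](-c2ccc(F)cc2)[n:1][s:5]1`, is built on a ring of five atoms. Going round from the carbonyl carbon, the ring runs C4, O9, C6, N1, S5 and back to C4. Of these atoms, C4 and C6 are carbons, O9 is oxygen, N1 is nitrogen and S5 is sulfur. Written with localised bonds, the ring has a double bond between C6 and N1 and single bonds at O9 and S5. C4 carries the exocyclic oxygen as a carbonyl group and stands between O9 and S5. C6 carries the para-fluorophenyl group, a benzene ring with fluorine opposite the point of attachment, and stands between O9 and N1. N1, S5 and O9 carry no substituent and are bound to their ring neighbours alone.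

Two bonds break: C6-O9 and S5-C4. These two bonds tie the unit of C4 and O9 to the rest of the ring, and no new bond forms as drawn. C4 and O9 leave with the carbonyl oxygen as `O=[C:4]=[O:9]`, and C4-O9 rises to a double bond. The other product, `Fc1ccc([C:6]#[N+:1][S-:5])cc1`, keeps C6, N1 and S5 in a chain, with the para-fluorophenyl group on C6. There C6-N1 becomes the triple bond of the nitrile sulfide. That product is drawn with a formal positive charge on N1 and a formal negative charge on S5. The para-fluorophenyl group keeps all its own bonds from one end of the step to the other.

A bond's progress is the share made of its change in Wiberg bond order from end to end of the path; the energies, electronic, in the gas phase, at B3LYP-D3(BJ)/def2-SVP, count from the minimum at the reactant end of the path. The step has a barrier of 34.2 kcal/mol and a reaction energy of +8.8 kcal/mol. The saddle point in numbers: C6-O9 2.05 Å (bond order 0.27) and S5-C4 2.20 Å (bond order 0.52). On the mean the two breaking bonds have come 62% of their way at the saddle point; the 201 steps of its class computed alike show a median of 62%, eight of ten between 61% and 63%: this step lies at that median. Cut in two at their median reaction energy, +8.4 kcal/mol, these steps stand so: the less uphill half has its saddle points at a median of 62%, the other half at 62%: within a point of each other: in this class the two halves do not part; this step is of the more uphill half. Three classes, computed alike and ordered by their median reaction energies, each with that median and, behind it, the median of how far the bonds have come at its saddle points: 154 steps of the kind a 1,3-dipolar cycloaddition of an azide to an alkyne: -66.5 kcal/mol, 22%; 2,132 steps of the kind a Claisen-type [3,3]-sigmatropic rearrangement of an allyl vinyl or allyl aryl ether, sulfide or amine: -16.3 kcal/mol, 44%; this step's own class, 201 steps: +8.4 kcal/mol, 62%. Over the steps of this step's class the bond in C6-O9's place is the further along at the saddle point in 100 of every 100, the one in S5-C4's place in 0; in 0 the two are level or no call can be made; in this step C6-O9 is the further along. In this step's class the bonds have come within one point of the class's median in eight of ten or more of the steps: so much to allow for on a next step of the class. On the same geometries the more reliable ωB97M-V/def2-TZVP gives this step a barrier of 41.8 kcal/mol. ωB97M-V/def2-TZVP also gives this step a reaction energy of +17.8 kcal/mol, though it may overshoot there. At ωB97M-V/def2-TZVP the median reaction energy for this step's class would be about +17 kcal/mol in place of +8.4 kcal/mol.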